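`COC(OC)[N+:8]([B-:5](F)(F)[CH2:6][CH:2]=[CH2:7])=[CH2:4]`

Question: in the adduct below, which bonds change in this step, how far have they come at the transition state, and how high is the barrier?

The ring in which the bonds change has six atoms: C4, N8, B5, C6, C2 and C7. The reaction as drawn is `COC(OC)[N+:8]([B-:5](F)(F)[CH2:6][CH:2]=[CH2:7])=[CH2:4]>>COC(OC)[N:8]([B:5](F)F)[CH2:4][CH2:7][CH:2]=[CH2:6]`. As drawn, from left to right, this step is a transfer of the allyl group from boron to the imine carbon within the adduct of an allylborane with an imine, over a ring of six, giving an aminoborane. On the left, C4 is double-bonded to N8, which carries the formal plus charge and a carbon bearing two methoxy groups. B5 carries the formal minus charge, two fluorine atoms and the allyl chain, attached through C6. The bond C7-C4 forms and C6-B5 breaks. C2-C6 rises to a double bond, while C7-C2 and N8-C4 each drop to a single bond.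

How long are the forming and breaking bonds at the saddle point? The optimised structure has 2.21 Å for C7-C4 and 1.74 Å for C6-B5 at the transition state. For comparison, the path has C6-B5 at 1.65 Å at the reactant end of the path and C7-C4 at 1.55 Å at the product end of the path.

How far has each bond come? Here, charges are IAO charges and bond orders are Wiberg bond orders in the IAO basis, at B3LYP-D3(BJ)/def2-SVP. The transition state has a C7-C4 bond order of 0.35 at the transition state and a C6-B5 bond order of 0.67. Around the ring, it also has a C2-C6 bond order of 1.22, a C7-C2 bond order of 1.57 and an N8-C4 bond order of 1.47. C7-C4 has made 31% of its change in bond order, and C6-B5 has made 19% of its change in bond order. The two forming and breaking bonds have made 25% of their change in bond order on average, and the saddle point is early.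

In how many stages does the change take place? Along the path the bonds change in one stage.

What moves at the saddle point? The calculation finds a single imaginary frequency of 255i cm-1. Of the stretching of the two forming and breaking bonds in the imaginary mode, C7-C4 makes up 90%.

How high is the climb, and where does the step end? Energies are given in electronic energy at ωB97M-V/def2-TZVP//B3LYP-D3(BJ)/def2-SVP in the gas phase and a barrier is counted from the reactant at its lowest located minimum, unless something else is named. The calculation gives a barrier of 5.5 kcal/mol at ωB97M-V/def2-TZVP//B3LYP-D3(BJ)/def2-SVP in the gas phase, in electronic energy, above the reactant at its lowest located minimum. The step ends with a reaction energy of -28.2 kcal/mol at ωB97M-V/def2-TZVP//B3LYP-D3(BJ)/def2-SVP in the gas phase, in electronic energy, between the reactant and the product, each at its lowest located minimum.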